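Start with the groups at the reacting atoms, as drawn: `O=[C:3]=[CH:4]C(F)(F)F.C[C:5](F)=[C:7]=O>>C[C@@:5]1(F)[C:3](=O)[C@H:4](C(F)(F)F)[C:7]1=O`. The step drawn here, read from left to right, is a [2+2] cycloaddition of two ketenes to a cyclobutane-1,3-dione. In `O=[C:3]=[CH:4]C(F)(F)F`, C4 carries one hydrogen and a trifluoromethyl group, and C3 is the central ketene carbon, double-bonded to C4 and to its oxygen. In `C[C:5](F)=[C:7]=O`, C5 carries a methyl group and a fluorine atom and has no hydrogen, and C7 is the central ketene carbon, double-bonded to C5 and to its oxygen. C4-C7 forms, and C3-C5 forms: each new bond joins a central ketene carbon to the substituted end of the other molecule. C4-C3 drops to a single bond, and C5-C7 drops to a single bond. The product `C[C@:5]1(F)[C:7](=O)[C@@H:4](C(F)(F)F)[C:3]1=O` has a four-membered ring that runs C5, C3, C4, C7, with C3 and C7 as its two ketone carbons. C4 and C5 are its two stereocentres, each drawn with a defined configuration. The geometries are those optimised in the gas phase, and a solvent model enters by single-point energies on them; every barrier here is an electronic energy at B3LYP-D3(BJ)/def2-SVP; a barrier is counted from the separated molecules. For this step the calculation gives a barrier of 9.0 kcal/mol in the gas phase and of 7.3 kcal/mol in a conductor-like polarizable continuum model of toluene, a shift of -1.7 kcal/mol with the change of medium. In the class as counted, 51 steps, eight of ten shifts lie from -3.5 kcal/mol to -1.7 kcal/mol, around a median of -2.5 kcal/mol; this step, itself counted, lies at the upper edge of that span. With a further step of the class in view, take 2.5 kcal/mol off its barrier in the gas phase to estimate the one in the conductor-like model of toluene, plus or minus 1.0 kcal/mol (so far does the span reach from its median); the margin speaks of the shift alone and leaves open whether the continuum model is right. Carried out on this step, the rule gives 9.0 kcal/mol less 2.5 kcal/mol, that is 6.5 kcal/mol, and the calculation in the conductor-like model of toluene has 7.3 kcal/mol, so that 0.8 kcal/mol lies between the two, inside the margin; with nothing taken off the gap would be 1.7 kcal/mol.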